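Where between the two ends of `CC[C:9]([C:3](C)=[CH2:1])=[N+:5]=[N-:7]>>CC[C:9]1=[C:3](C)[CH2:1][N:7]=[N:5]1` does the transition state lie? The step drawn here, read from left to right, is a 1,5-electrocyclisation of a vinyldiazo compound to a 3H-pyrazole.

Start with the drawing. The reactant `[CH2:1]=[C:3](C)[C:9](CC)=[N+:5]=[N-:7]` is an open chain. N7, the terminal nitrogen of the diazo group, is attached to N5, and N5 to C9. C9 carries the ethyl group and is joined to C3, which carries the methyl group and the methylene end, C1. The product `CC[C:9]1=[C:3](C)[CH2:1][N:7]=[N:5]1` has a five-membered ring. One bond forms to make it: C1-N7 joins the methylene end to the terminal nitrogen. In the same step C3-C9 rises to a double bond, while C1-C3 and C9-N5 each drop to a single bond. Nothing else in the drawing is lost, and the ethyl and methyl groups stay where they are.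

Three things remain open. How long is the new bond at the saddle point, how far has each of the other bonds moved there, and how high is the climb?

The optimised saddle point has C1-N7 measuring 2.22 Å at the transition state, on the way to C1-N7 measuring 1.47 Å at the product end of the path. The charges are IAO charges and the bond orders are of Wiberg's kind, in the IAO basis, at B3LYP-D3(BJ)/def2-SVP. For the new bond the transition state shows a C1-N7 bond order of 0.43 at the transition state, and C1-N7 has made 38% of its change in bond order. Along the carbon chain it has a C3-C9 bond order of 1.37 and a C1-C3 bond order of 1.43. The diazo unit carries a C9-N5 bond order of 1.23 and an N5-N7 bond order of 2.10. The transition state is early, and the path runs in one stage.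

Does either of the two atoms that meet take up charge on the way there? The calculation has -0.35 e on C1 at the reactant end of the path and -0.35 e on C1 at the transition state. The other end of the new bond carries -0.14 e on N7 at the reactant end of the path and -0.10 e on N7 at the transition state.

Now the energy. Unless something else is named, an energy here is a free energy (harmonic, 1 atm) at B3LYP-D3(BJ)/def2-TZVP on geometries from B3LYP-D3(BJ)/def2-SVP in the gas phase and a barrier is counted from the reactant at its lowest located minimum. The climb to the saddle point comes out as a 24.6 kcal/mol barrier in free energy (harmonic, 1 atm) above the reactant at its lowest located minimum at B3LYP-D3(BJ)/def2-TZVP//B3LYP-D3(BJ)/def2-SVP in the gas phase. Where does the step end? Its balance is a reaction energy of -7.5 kcal/mol in free energy (harmonic, 1 atm) between the reactant and the product, each at its lowest located minimum at B3LYP-D3(BJ)/def2-TZVP//B3LYP-D3(BJ)/def2-SVP in the gas phase. For steps of this kind the more reliable ωB97M-V/def2-TZVP puts the reaction energy about 7 kcal/mol lower than B3LYP-D3(BJ)/def2-TZVP does, which would make it about -14 kcal/mol in free energy for this step.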